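`c1ccc([CH:6]=[N+:4]=[N-:9])cc1.COC[CH:8]=[CH2:2]`

A phenyl ring sits directly on the diazo carbon C6 of `c1ccc([CH:6]=[N+:4]=[N-:9])cc1`, and C6 carries one hydrogen besides. In `COC[CH:8]=[CH2:2]` the alkene carbon C8 carries one hydrogen and a methoxymethyl arm, which puts the ether oxygen one carbon away from C8. C2, at the other end of the alkene, is a methylene end with two hydrogens. The step as drawn is `c1ccc([CH:6]=[N+:4]=[N-:9])cc1.COC[CH:8]=[CH2:2]>>COC[C@H:8]1[C@H:6](c2ccccc2)[N:4]=[N:9][CH2:2]1`. The step drawn here, read from left to right, is a 1,3-dipolar cycloaddition of a diazo compound to an alkene.

The diazo unit is a chain of three atoms: C6, N4 and N9. N4 carries the formal plus charge, and N9, at the end of the chain, carries the formal minus charge. The alkene offers two carbons, C8 and C2, joined by a double bond. Two new bonds tie the two molecules to each other. C6-C8 forms between the carbon bearing the phenyl ring and the carbon bearing the ether arm. N9-C2 forms between the end nitrogen and the methylene end. C6-N4 drops to a single bond, and C8-C2 drops to a single bond. N9-N4 is drawn as a double bond on both sides of the arrow. What is new in `COC[C@@H:8]1[CH2:2][N:9]=[N:4][C@H:6]1c1ccccc1` is a five-membered ring of three carbons and two nitrogens, with no formal charges left on it. In that ring C6 bears the phenyl ring and one hydrogen, C8 bears the methoxymethyl arm and one hydrogen, and C2 is a methylene bound to N9. C6 and C8 are drawn as stereocentres.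

Geometries from B3LYP-D3(BJ)/def2-SVP; on them electronic energies in the gas phase, barriers from the separated molecules. This step's barrier is 16.2 kcal/mol at M06-2X/def2-TZVP and 14.4 kcal/mol at ωB97M-V/def2-TZVP: it moves by -1.8 kcal/mol. Of its class 633 steps are computed alike: for them that move has a median of -1.5 kcal/mol, and eight of ten lie between -2.0 kcal/mol and -0.9 kcal/mol: this step lies inside that span. A next step of this class computed alike: its barrier at M06-2X/def2-TZVP plus the class's median, give or take 0.6 kcal/mol, is what to expect at ωB97M-V/def2-TZVP: it held in eight of ten or more of these steps. For this step the sum is 14.7 kcal/mol and the barrier at ωB97M-V/def2-TZVP 14.4 kcal/mol: 0.3 kcal/mol apart, within the allowance.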